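Let us start with what the drawing gives us, taking the thienyl case as our example: `c1csc(/[CH:7]=[CH:1]/[CH:4]=[CH2:9])c1.C[C:3]#[C:6]C#N>>C[C:3]1=[C:6](C#N)[C@H:7](c2cccs2)[CH:1]=[CH:4][CH2:9]1`. The alkyne partner, `C[C:3]#[C:6]C#N`, is common to both reactions, with a methyl group on C3 and a cyano group on C6. At one end of the diene, C9 is a bare methylene carbon. At the other end, C7 carries the group we change: a 2-thienyl ring in `[CH2:9]=[CH:4]/[CH:1]=[CH:7]/c1cccs1`, and an acetoxy group, bound through its oxygen, in `[CH2:9]=[CH:4]/[CH:1]=[CH:7]/OC(C)=O`. The change sits directly on an atom that gains a bond. Two bonds form, C9-C3 and C7-C6, and the product carries a six-membered ring. Along the old diene chain, C4-C1 rises to a double bond, C9-C4 drops to a single bond and C1-C7 drops to a single bond, while in the alkyne C3-C6 drops from a triple to a double bond.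

What should the group do to the barrier? The forecaster reasoned that the acetyl carbonyl would compete for the oxygen lone pair and pull it away from the diene. The forecaster thought that the small oxygen would add few attractive contacts with the alkyne. The forecaster argued that the 2-thienyl ring would extend the conjugated system and raise the diene's highest occupied orbital. It also expected the flat ring to gain attractive contact with the alkyne and its cyano group. The forecaster judged that these gains would outweigh a penalty from the ring meeting the cyano group. The forecaster concluded that the 2-thienyl member would have the lower barrier, and it judged how wide the gap would be.

What follows is electronic energy at ωB97M-V/def2-TZVP on geometries from B3LYP-D3(BJ)/def2-SVP in the gas phase, with each barrier counted from the separated molecules, wherever nothing else is named. The blind forecast that the 2-thienyl member would have the lower barrier does not hold: the barrier in electronic energy above the separated molecules at ωB97M-V/def2-TZVP//B3LYP-D3(BJ)/def2-SVP in the gas phase for the acetoxy member, 19.0 kcal/mol, is lower than that for the 2-thienyl member, 22.7 kcal/mol. On the size of the difference, the blind forecast of 2.0 kcal/mol for the gap by which the 2-thienyl member would lie below the other, both barriers taken in electronic energy above the separated molecules at ωB97M-V/def2-TZVP//B3LYP-D3(BJ)/def2-SVP in the gas phase, came out 5.7 kcal/mol too large. Read from one member to the other, the barrier in electronic energy above the separated molecules at ωB97M-V/def2-TZVP//B3LYP-D3(BJ)/def2-SVP in the gas phase of the 2-thienyl member lies 3.7 kcal/mol above that of the acetoxy member.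

Now we go to the transition states. The charges are IAO charges and the bond orders are of Wiberg's kind, in the IAO basis, at B3LYP-D3(BJ)/def2-SVP. The transition state is early in both members. The varied group sits on C7, and the bond we ask about next is C7-C6, with C9-C3 at the other end of the diene. The two members are about the same in the share of its change in bond order that C9-C3 has made, the share of its change in bond order that C7-C6 has made, the charge on C9, the charge on C3 and the charge on C6, all at the transition state. Taking each member on its own, C9-C3 is further along than C7-C6 at the transition state of the acetoxy member, and C9-C3 is further along than C7-C6 at the transition state of the 2-thienyl member.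

We look now at C7, the atom that carries the changed group. The charge on C7 at the transition state of the acetoxy member, 0.10 e, is more positive than that at the transition state of the 2-thienyl member, -0.10 e.

Then we go to the end of the step, where the two products stand on the board. The reaction energy in electronic energy between the separate, relaxed molecules of the two sides at ωB97M-V/def2-TZVP//B3LYP-D3(BJ)/def2-SVP in the gas phase for the acetoxy member, -63.5 kcal/mol, is lower than that for the 2-thienyl member, -59.9 kcal/mol.

We close with a second pair of barriers: the barrier in electronic energy above the separated molecules at B3LYP-D3(BJ)/def2-SVP in the gas phase for the acetoxy member, 12.0 kcal/mol, is lower than that for the 2-thienyl member, 14.2 kcal/mol.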